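`FC(F)(F)[C:3]#[N+:5][S-:2].CN(c1ccccc1)[C:6]#[N:1]`

The one position that varies is the group on C3. I try four groups there: trifluoromethyl, hydrogen, methyl and difluoromethyl. I write out the four sulfur-bearing molecules in that order: `FC(F)(F)C#[N+][S-]`, `C#[N+][S-]`, `CC#[N+][S-]`, `FC(F)C#[N+][S-]`. The partner stays the same each time: `CN([C:6]#[N:1])c1ccccc1`. Its amine nitrogen holds a methyl group, a phenyl ring and C6.

Now the whole reaction, with one member drawn out: `FC(F)(F)[C:3]#[N+:5][S-:2].CN(c1ccccc1)[C:6]#[N:1]>>CN(c1ccccc1)[c:6]1[s:2][n:5][c:3](C(F)(F)F)[n:1]1`. I read the bonds off this drawing. Two bonds form. C3 bonds to N1: C3-N1 forms. S2 bonds to C6: S2-C6 forms. None of the drawn bonds breaks. C3-N5 and N1-C6 are drawn as triple bonds on the left and as ring bonds on the right. I count the ring of the drawn product: sulfur, nitrogen, carbon, nitrogen, carbon. Five atoms. The other three members are drawn the same way, with another group on C3.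

Where does the varied group sit? Directly on C3. C3 is one of the atoms that takes a new bond. N5 lies next to C3, and S2 lies next to N5, so S2 is two bonds from C3. The group and S2 sit at opposite ends of the sulfur-bearing molecule. In the product the group stays on C3, between N5 and N1 in the ring. C6 keeps the amine nitrogen in all four.

I sort the groups as drawn. That gives two sets. The hydrogen member has a bare hydrogen on C3. The trifluoromethyl, methyl and difluoromethyl members each have a carbon on C3. Within that set, the attached carbon bears three fluorines, none and two, in that order. The atoms that react are the same in every member.

My questions are now clear. How high is the climb in each member? Which other quantity changes from member to member along with it? I take one quantity at a time, and I leave each question open until I reach it.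

Energies come next, and here barriers are counted from the separated molecules; unless something else is named they are given in electronic energy, in the gas phase, at ωB97M-V/def2-TZVP//B3LYP-D3(BJ)/def2-SVP. In the calculation, in rising order of the barrier in electronic energy above the separated molecules at ωB97M-V/def2-TZVP//B3LYP-D3(BJ)/def2-SVP in the gas phase: the trifluoromethyl member, 5.2 kcal/mol; the difluoromethyl member, 6.4 kcal/mol, and the methyl member, 6.6 kcal/mol, about the same; the hydrogen member, 9.5 kcal/mol. The members span a range of 4.3 kcal/mol between the lowest and the highest value of the barrier in electronic energy above the separated molecules at ωB97M-V/def2-TZVP//B3LYP-D3(BJ)/def2-SVP in the gas phase in the series.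

Next I need a convention for bonds and charges: bond orders are Wiberg bond orders in the IAO basis and charges are IAO charges, at B3LYP-D3(BJ)/def2-SVP. How far have the two new bonds come at the saddle point? The transition state is early in all four members. I go through the members one at a time. In the optimised structures, C3-N1 has made 27% of its change in bond order at the transition state of the trifluoromethyl member, and S2-C6 has made 12% of its change in bond order. I move on to hydrogen: C3-N1 has made 25% of its change in bond order at the transition state of the hydrogen member, and S2-C6 has made 16% of its change in bond order. Then I check methyl: C3-N1 has made 23% of its change in bond order at the transition state of the methyl member, and S2-C6 has made 20% of its change in bond order. At the transition state of the methyl member, C3-N1 and S2-C6 are about equally far along. The difluoromethyl member remains: C3-N1 has made 25% of its change in bond order at the transition state of the difluoromethyl member, and S2-C6 has made 17% of its change in bond order.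

Now I look at charges, atom by atom, starting where the group sits. In the calculation, in rising order of the charge on C3 at the transition state: the hydrogen member, 0.03 e; the trifluoromethyl member, 0.11 e; the difluoromethyl member, 0.14 e; the methyl member, 0.22 e. Does the charge on C3 go along with the barrier here?

Among the four members, in three of the five pairs that differ in both, the lower barrier in electronic energy above the separated molecules at ωB97M-V/def2-TZVP//B3LYP-D3(BJ)/def2-SVP in the gas phase goes with the more positive charge on C3 at the transition state, in the other two with the less positive: the two do not go one way together.

I turn to N1, the partner's atom in that same new bond. The calculation finds N1 with a charge of -0.27 e at the transition state of the trifluoromethyl member and N1 with a charge of -0.31 e at the transition state of the difluoromethyl member. Beside them stand N1 with a charge of -0.29 e at the transition state of the hydrogen member and N1 with a charge of -0.34 e at the transition state of the methyl member. Does the charge on N1 go along with the barrier here?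

Among the four members, in two of the three pairs that differ in both, the lower barrier in electronic energy above the separated molecules at ωB97M-V/def2-TZVP//B3LYP-D3(BJ)/def2-SVP in the gas phase goes with the less negative charge on N1 at the transition state, in the other one with the more negative: the two do not go one way together; in two further pairs the barrier differs though that charge does not.

I move to the two atoms of the other new bond. For the sulfur end, computed values place the members this way: in rising order of the charge on S2 at the transition state: the hydrogen member, -0.10 e, and the methyl member, -0.10 e, and the trifluoromethyl member, -0.10 e, about the same; the difluoromethyl member, -0.05 e. On the partner's side, in rising order of the charge on C6 at the transition state: the methyl member, 0.20 e, and the difluoromethyl member, 0.21 e, and the hydrogen member, 0.21 e, about the same; the trifluoromethyl member, 0.24 e.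

One quantity remains, and it belongs to the whole step. Now the reaction energies. As computed, in rising order of the reaction energy in electronic energy between the separate, relaxed molecules of the two sides at ωB97M-V/def2-TZVP//B3LYP-D3(BJ)/def2-SVP in the gas phase: the trifluoromethyl member, -74.1 kcal/mol; the difluoromethyl member, -71.6 kcal/mol; the hydrogen member, -65.5 kcal/mol; the methyl member, -62.5 kcal/mol. Does the reaction energy go along with the barrier here?

Among the four members, in four of the five pairs that differ in both, the lower barrier in electronic energy above the separated molecules at ωB97M-V/def2-TZVP//B3LYP-D3(BJ)/def2-SVP in the gas phase goes with the lower reaction energy between the separate, relaxed molecules of the two sides, in the other one with the higher.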